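Let us start with what stands on the board. The lactone `CC(C)(C)[C@H:2]1[CH:7]=[CH:8][CH2:9][O:3][C:5]1=O` is a six-membered ring. C2 bears the tert-butyl group and one hydrogen, and it is joined on one side to the carbonyl carbon C5 and on the other to the alkene carbon C7. C7 is doubly bonded to C8, C8 is joined to the methylene carbon C9, and C9 carries the ring oxygen O3, which leads back to C5.

Now we take the ring apart. C2-C5 breaks and C9-O3 breaks. C5 and O3 then leave as `O=C=O`, with C5-O3 rising to a double bond, and the four carbons that remain make a diene: C2-C7 rises to a double bond, C8-C9 rises to a double bond, and C7-C8 drops to a single bond. The list of bonds is the same for both paths. The fork lies in the new alkene at C2 and C7. We call one the Z-alkene path, ending in `C=C/C=C\C(C)(C)C`, and the other the E-alkene path, ending in `C=C/C=C/C(C)(C)C`.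

What would one say from the drawings alone? The forecaster pictured the tert-butyl group on C2 turned either outward from the emerging diene or inward toward its C9 end. It reasoned that outward placement would lead to the E-alkene and inward placement to the Z-alkene. The forecaster thought that the inward group would come into close contact with the hydrogen on C9. The forecaster assumed that the breaking of the bonds would differ little electronically between the paths, so that the gap should be the penalty of the inward placement alone. The forecaster expected that the E-alkene path would have the clearly lower barrier.

We need a convention for the energies: barriers are counted from the reactant at its lowest located minimum; unless something else is named they are given in electronic energy, in the gas phase, at ωB97M-V/def2-TZVP//B3LYP-D3(BJ)/def2-SVP. On the order of the two barriers, the blind forecast that the E-alkene path would have the lower barrier holds: the barrier in electronic energy above the reactant at its lowest located minimum at ωB97M-V/def2-TZVP//B3LYP-D3(BJ)/def2-SVP in the gas phase on the E-alkene path, 46.0 kcal/mol, is lower than that on the Z-alkene path, 55.7 kcal/mol. As to the size of the gap, the blind forecast of 6.0 kcal/mol for the gap by which the E-alkene path would lie below the other, both barriers taken in electronic energy above the reactant at its lowest located minimum at ωB97M-V/def2-TZVP//B3LYP-D3(BJ)/def2-SVP in the gas phase, came out 3.7 kcal/mol too small.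

We write the verdict under the two arrows: the E-alkene path is favoured over the Z-alkene path, of the paths computed. Between the two saddle points, the barrier in electronic energy above the reactant at its lowest located minimum at ωB97M-V/def2-TZVP//B3LYP-D3(BJ)/def2-SVP in the gas phase of the E-alkene path lies 9.7 kcal/mol below that of the Z-alkene path.

What sets the transition states apart? One note before we talk of bonds: the bond orders are of Wiberg's kind, in the IAO basis, at B3LYP-D3(BJ)/def2-SVP. The transition state is central in both paths. In the Z case, at the Z-alkene transition state, C9-O3 is further along than C2-C5, and likewise at the E-alkene transition state, C2-C5 is less advanced than C9-O3. The two paths are about the same in the mean share of their change in bond order that the two breaking bonds have made, the share of its change in bond order that C2-C5 has made and the share of its change in bond order that C9-O3 has made, all at the transition state. One measure does separate them: the synchronicity at the E-alkene transition state, 0.74, is larger than that at the Z-alkene transition state, 0.68.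

Next we look at the product side, where the reaction energy in electronic energy between the separate, relaxed molecules of the two sides at ωB97M-V/def2-TZVP//B3LYP-D3(BJ)/def2-SVP in the gas phase on the Z-alkene path, 4.3 kcal/mol, is higher than that on the E-alkene path, -0.1 kcal/mol. Finally we check the geometry's own level, where the barrier in electronic energy above the reactant at its lowest located minimum at B3LYP-D3(BJ)/def2-SVP in the gas phase on the Z-alkene path, 49.9 kcal/mol, is higher than that on the E-alkene path, 40.6 kcal/mol.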